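`C/[N+:7]([CH2-:2])=[CH:5]/c1ccc([N+](=O)[O-])cc1.Cl[C:3]#[CH:6]>>C[N:7]1[CH2:2][C:3](Cl)=[CH:6][C@H:5]1c1ccc([N+](=O)[O-])cc1`

`C/[N+:7]([CH2-:2])=[CH:5]/[C:9](C)=[O:10].Cl[C:3]#[CH:6]>>C[N:7]1[CH2:2][C:3](Cl)=[CH:6][C@H:5]1[C:9](C)=[O:10]`

Read from left to right, both reactions drawn here are of one class: each is a 1,3-dipolar cycloaddition of an azomethine ylide to an alkyne.

The 4-nitrophenyl member and the acetyl member share one alkyne, chloroacetylene, with chlorine on C3 and hydrogen on C6, and one ylide skeleton. In that skeleton N7 carries a methyl group and a formal positive charge; it is singly bonded to the methylene carbon C2, which carries the formal negative charge, and doubly bonded to C5, which carries one hydrogen. In each reaction two bonds form: C5-C6 and C2-C3. No bond breaks as drawn. C6-C3 is a triple bond in the alkyne and a double bond in the product; N7-C5 is a double bond in the ylide and a single bond in the product. The one group that is changed sits on C5, an atom that gains a bond. In the 4-nitrophenyl member it is a benzene ring joined to C5 through one ring carbon, with a nitro group on the ring carbon opposite that point of attachment. In the acetyl member it is a carbonyl group joined to C5 through C9, with O10 doubly bonded to C9 and a methyl group on C9. Each product is a five-membered nitrogen heterocycle with one carbon-carbon double bond. Its ring runs from N7 through C2, C3, C6 and C5 back to N7, with the methyl group still on N7, chlorine on C3, and the changed group and one hydrogen on C5. N7 and C2 carry no formal charge in the product.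

The energies at both levels rest on the geometries optimised at B3LYP-D3(BJ)/def2-SVP; the numbers compared are electronic energies in the gas phase; for either member a barrier is the height above the separated molecules; a gap is called only where it is larger than 1.0 kcal/mol.

The 4-nitrophenyl member's barrier stands at 3.5 kcal/mol and the acetyl member's at 6.6 kcal/mol at M06-2X/def2-TZVP, a gap of 3.1 kcal/mol with the 4-nitrophenyl member as the lower.

The 4-nitrophenyl member comes to a barrier of 2.3 kcal/mol at ωB97M-V/def2-TZVP, the acetyl member to one of 6.0 kcal/mol; the 4-nitrophenyl member's is the lower by 3.7 kcal/mol.

From M06-2X/def2-TZVP to ωB97M-V/def2-TZVP the 4-nitrophenyl member's barrier moves by -1.2 kcal/mol and the acetyl member's by -0.6 kcal/mol; the acetyl member's barrier less the 4-nitrophenyl member's makes a gap of +3.1 kcal/mol before the change and of +3.7 kcal/mol after, a move of 0.6 kcal/mol.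

Taking the counted pairs of the class together, 120 pairs of 121 reactions, by size, the median move is 0.7 kcal/mol for a barrier and 0.2 kcal/mol for a gap, and eight gaps of ten move by 0.3 kcal/mol or less; 74 of the pairs have a gap that is called at M06-2X/def2-TZVP: at ωB97M-V/def2-TZVP the order is kept in 67 of these, turned round in none and too close to call in 7; the count takes in this pair too.

For a further pair of this class, carry the gap over from M06-2X/def2-TZVP to ωB97M-V/def2-TZVP unchanged and allow 0.3 kcal/mol, which covers eight cases of ten; a barrier by itself moves by 0.7 kcal/mol in the median, at least twice as far as a gap (0.2 kcal/mol); these numbers are on the change of level alone, not on how true either level is.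

With 0.6 kcal/mol, the move of this pair's gap lies beyond the allowance of 0.3 kcal/mol; the pair's order holds: the 4-nitrophenyl member has the lower barrier at M06-2X/def2-TZVP and at ωB97M-V/def2-TZVP.

How often such an estimate holds was counted on some computed cases of the class; for further cases it may hold less often.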